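I start with the drawing: `C[C:3](C[C:5](=O)[NH:7]O)=[O:4]>>C[C:3]1([NH:7]O)C[C:5](=O)[O:4]1`. C3 is a ketone carbon. It carries a methyl group, its double bond to O4, and a methylene group. That methylene group links it to C5. C5 is a second carbonyl carbon, and it carries N7. N7 has one hydrogen and a hydroxyl group.

Now the right side. N7 stands on C3, and O4 stands on C5. C3, O4, C5 and the methylene carbon close a ring of four atoms.

I list the changes. The N7-C3 bond forms. The C5-O4 bond forms. The N7-C5 bond breaks. The C3-O4 bond drops to a single bond. At the saddle point the reacting atoms form a ring of four atoms.

The saddle point and the minima on both sides were optimised at B3LYP-D3(BJ)/def2-SVP in the gas phase. I have two further levels, each a single point on those structures: B3LYP/def2-SVP, then M06-2X/def2-TZVP.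

My questions are plain. How high is this saddle point? What does each level give for it? How far apart in energy are the two ends of the path?

Barriers are counted from the minimum at the reactant end of the path; unless something else is named they are given in electronic energy, in the gas phase, at B3LYP-D3(BJ)/def2-SVP. I begin with the level of the optimisation, where the calculation finds a barrier of 68.7 kcal/mol in electronic energy above the minimum at the reactant end of the path at B3LYP-D3(BJ)/def2-SVP in the gas phase. My next single point brings a barrier of 69.2 kcal/mol in electronic energy above the minimum at the reactant end of the path at B3LYP/def2-SVP//B3LYP-D3(BJ)/def2-SVP in the gas phase. The last one brings a barrier of 66.3 kcal/mol in electronic energy above the minimum at the reactant end of the path at M06-2X/def2-TZVP//B3LYP-D3(BJ)/def2-SVP in the gas phase.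

Now the two ends of the path. I write down a reaction energy in electronic energy between the minima at the two ends of the path at B3LYP-D3(BJ)/def2-SVP in the gas phase that comes to 22.9 kcal/mol. Beside it I put a reaction energy in electronic energy between the minima at the two ends of the path at B3LYP/def2-SVP//B3LYP-D3(BJ)/def2-SVP in the gas phase that comes to 22.7 kcal/mol. Then comes a reaction energy in electronic energy between the minima at the two ends of the path at M06-2X/def2-TZVP//B3LYP-D3(BJ)/def2-SVP in the gas phase that comes to 16.8 kcal/mol.

Back to the saddle point. I set each single-point barrier against the barrier from the level of the optimisation, in the same order. In electronic energy in the gas phase, the change from B3LYP-D3(BJ)/def2-SVP to B3LYP/def2-SVP//B3LYP-D3(BJ)/def2-SVP moves the barrier, counted from the minimum at the reactant end of the path, by 0.5 kcal/mol, which counts as about the same. In electronic energy in the gas phase, the change from B3LYP-D3(BJ)/def2-SVP to M06-2X/def2-TZVP//B3LYP-D3(BJ)/def2-SVP lowers the barrier, counted from the minimum at the reactant end of the path, by 2.4 kcal/mol.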